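`COC[C:10](=[C:4]=[O:9])[C:2](C)=[O:8].CO[C:5]#[CH:7]`

What does this step do to its two molecules, atom by atom? On the left, C10 of `COC[C:10](=[C:4]=[O:9])[C:2](C)=[O:8]` carries a methoxymethyl group and stands between two carbons that each hold a double bond to oxygen: C4, the ketene carbon, double-bonded to both C10 and O9, and C2, which bears a methyl group and is double-bonded to O8. In `CO[C:5]#[CH:7]`, methoxyacetylene, C5 carries a methoxy group and C7 a hydrogen, and a triple bond joins the two. On the right stands `COC[c:10]1[c:4](=[O:9])[cH:7][c:5](OC)[o:8][c:2]1C`, a six-membered ring with one oxygen among its ring atoms and a ketone oxygen outside the ring. As drawn, from left to right, this step is a [4+2] cycloaddition of an alpha-oxoketene with an alkyne to a 4H-pyran-4-one. Two bonds form. O8-C5 joins the acetyl oxygen to the alkyne carbon with the methoxy group, and C4-C7 joins the ketene carbon to the alkyne carbon with the hydrogen. No drawn link between two atoms breaks. O8-C2 drops to a single bond, C10-C4 drops to a single bond, and C2-C10 rises to a double bond. C5-C7, triple on the left, is a double bond on the right. The ring runs C10, C4, C7, C5, O8, C2 and back to C10. The geometries come from B3LYP-D3(BJ)/def2-SVP and stay the same at both levels; the energies are electronic, in the gas phase; by reaction energy is meant the difference between the separate, relaxed molecules of the two sides. This step's reaction energy reads -70.9 kcal/mol at B3LYP/def2-SVP and -77.1 kcal/mol at B3LYP-D3(BJ)/def2-SVP; that is a shift of -6.2 kcal/mol. Among the 277 steps counted for this class, the same change of level shifts the reaction energy by -6.0 kcal/mol in the median, by -7.2 kcal/mol to -4.8 kcal/mol in eight of ten; among those counted, this step lies inside that span. On a further step of the class, take 6.0 kcal/mol off its reaction energy at B3LYP/def2-SVP to estimate the one at B3LYP-D3(BJ)/def2-SVP, allowing 1.2 kcal/mol, that span's farthest reach from its median; such a margin covers the move from one level to the other and says nothing of the error left at the second. On this step: -70.9 kcal/mol less 6.0 kcal/mol gives -76.9 kcal/mol; the value computed at B3LYP-D3(BJ)/def2-SVP is -77.1 kcal/mol, 0.2 kcal/mol away, inside the margin.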